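The bonds that have to be made and broken carry the atom labels of the reaction as drawn, `C[C:8](=[O:7])[CH:5]=[C:1]=[O:3].[CH:2]#[CH:10]>>C[c:8]1[o:7][cH:2][cH:10][c:1](=[O:3])[cH:5]1`.

As drawn, from left to right, this step is a [4+2] cycloaddition of an alpha-oxoketene with an alkyne to a 4H-pyran-4-one.

Two bonds have to be made, O7-C2 and C1-C10, and none has to be broken outright: every pair of atoms bonded in the reactants is still bonded in the product. The alpha-oxoketene `C[C:8](=[O:7])[CH:5]=[C:1]=[O:3]` offers an open chain of four atoms, O7, C8, C5 and C1, and O7 and C1 are its two ends. O7 is a carbonyl oxygen, double-bonded to C8. C8 carries the one methyl group of the system and is joined by a single bond to C5. C5 carries one hydrogen and a double bond to C1. C1 carries no hydrogen; it has two double bonds, one to C5 and one to O3. The alkyne `[CH:2]#[CH:10]` offers two carbons, C2 and C10, joined by a triple bond. Each bears one hydrogen, and the two ends are alike as drawn.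

The new bonds join the ends of the chain to the ends of the alkyne: O7 to C2, and C1 to C10. Along the chain the drawn bonds are rearranged. O7-C8 drops to a single bond, C8-C5 rises to a double bond, and C5-C1 drops to a single bond. C2-C10, a triple bond in the alkyne, is drawn as a double bond in the product.

What is new in `C[c:8]1[o:7][cH:2][cH:10][c:1](=[O:3])[cH:5]1` is a six-membered ring closed by O7-C2 and C1-C10. O7 is now a ring oxygen bearing C8 and C2. C1 is a ring carbon that bears O3 as its carbonyl oxygen, with C5 and C10 as neighbours. C8 keeps its methyl group, and C2, C10 and C5 each keep one hydrogen.

In this class two molecules meet at the saddle point; level, geometries and harmonic frequencies: B3LYP-D3(BJ)/def2-SVP; ideal gases, 298.15 K, 1 atm each; barriers count from the separated molecules. A Gibbs free energy of activation adds to the electronic barrier the changes in zero-point energy, thermal enthalpy and, times minus the temperature, entropy. A correction of +11.3 kcal/mol leads from 14.6 kcal/mol in electronic energy to 25.9 kcal/mol in free energy. By itself the entropy term is +11.0 kcal/mol: two molecules that moved freely are one unit at the saddle point, and that motion is now vibration. Four in five of 239 counted reactions of the class show a correction from +11.4 kcal/mol to +13.9 kcal/mol, median +12.7 kcal/mol; here it lies under that range. A margin of 1.3 kcal/mol around the electronic barrier plus 12.7 kcal/mol took in at least four in five of these reactions: keep it for a further reaction. Here: 14.6 kcal/mol plus 12.7 kcal/mol makes 27.3 kcal/mol, against 25.9 kcal/mol computed: 1.4 kcal/mol apart, outside the margin. B3LYP-D3(BJ)/def2-SVP puts this step's electronic barrier too low: on the same geometries ωB97M-V/def2-TZVP gives 22.8 kcal/mol.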